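`Cc1ccc([N:6]=[N+:5]=[N-:1])cc1.C[C:2]#[C:3]Br>>Cc1ccc(-[n:6]2[n:5][n:1][c:2](C)[c:3]2Br)cc1`

`CC(C)(C)[N:6]=[N+:5]=[N-:1].C[C:2]#[C:3]Br>>CC(C)(C)[n:6]1[n:5][n:1][c:2](C)[c:3]1Br`

Taken from left to right as drawn, each of the two reactions is a 1,3-dipolar cycloaddition of an azide to an alkyne.

In the 4-methylphenyl member and the tert-butyl member alike, the left-hand side holds two molecules. One is an alkyne with the triple bond C3-C2, a methyl group on C2 and a bromine atom on C3. The other is an azide, a chain of the three nitrogen atoms N6, N5 and N1, with a positive formal charge on N5 and a negative one on N1. The right-hand side of each member is a single molecule built on a five-membered ring of N6, N5, N1, C2 and C3, a triazole ring. This ring has two new bonds that the left-hand side lacks: N6-C3 and N1-C2. The triple bond C3-C2 is gone as drawn, and so are the two double bonds of the azide chain, N6-N5 and N5-N1; each of these three atom pairs remains joined as a ring bond, and the product carries neither formal charge. The changed group is the substituent on N6: a 4-methylphenyl group, bound through a ring carbon, in the 4-methylphenyl member, and a tert-butyl group, bound through its quaternary carbon, in the tert-butyl member. On both sides of each reaction this group sits directly on N6, an atom whose bonds change.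

Gas phase and electronic energy are common to the four reaction energies; structures are not part of the comparison: reactants and products are those optimised at B3LYP-D3(BJ)/def2-SVP for both levels; lower means further towards the negative; at 1.0 kcal/mol or less apart, two reaction energies are too close to call; for both members the reaction energy is taken between the separate, relaxed molecules of the two sides, right-hand side less left-hand side.

The reaction energies at B3LYP-D3(BJ)/def2-SVP are -71.1 kcal/mol (the 4-methylphenyl member) and -73.3 kcal/mol (the tert-butyl member); the tert-butyl member's reaction energy is the lower of the two, by 2.2 kcal/mol.

The 4-methylphenyl member has a reaction energy of -72.8 kcal/mol at ωB97M-V/def2-TZVP, the tert-butyl member one of -73.9 kcal/mol; the tert-butyl member's reaction energy is the lower of the two, by 1.1 kcal/mol.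

The difference, the tert-butyl member's reaction energy less the 4-methylphenyl member's, is what a formal exchange would cost or give: the tert-butyl member's reaction forwards together with the 4-methylphenyl member's backwards.

The shifts from B3LYP-D3(BJ)/def2-SVP to ωB97M-V/def2-TZVP are -1.7 kcal/mol (the 4-methylphenyl member) and -0.6 kcal/mol (the tert-butyl member); the difference reads -2.2 kcal/mol at B3LYP-D3(BJ)/def2-SVP and -1.1 kcal/mol at ωB97M-V/def2-TZVP and so changes by 1.1 kcal/mol.

For this class the count runs over 697 pairs, which draw on 504 reactions: a reaction energy shifts by 0.6 kcal/mol in the median, a difference by 0.4 kcal/mol (sizes only); eight in ten differences change by 0.8 kcal/mol at most; 438 pairs can be ranked at B3LYP-D3(BJ)/def2-SVP, and at ωB97M-V/def2-TZVP the ranking is unchanged in 398, reversed in none and lost, as too close, in 40; this pair is one of the pairs counted for the class.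

Given a further pair from this class, the difference at B3LYP-D3(BJ)/def2-SVP is kept as the estimate at ωB97M-V/def2-TZVP, with 0.8 kcal/mol either way covering eight cases out of ten; the lower member stays the lower in 398 of 438 pairs that can be ranked; one reaction energy alone shifts by 0.6 kcal/mol in the median, more than the 0.4 kcal/mol of a difference but short of double; whether either level is right in itself, these counts do not say.

This pair's own difference changes by 1.1 kcal/mol between the two settings, outside the rule's 0.8 kcal/mol; and the tert-butyl member keeps the lower reaction energy from B3LYP-D3(BJ)/def2-SVP to ωB97M-V/def2-TZVP.

How often such an estimate holds was counted on some computed cases of the class; for further cases it may hold less often.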